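Take the step as drawn and start with the groups at its reacting atoms: `C/[CH:2]=[CH:1]/[CH:7]=[CH:9]/C#N.N#C[C:8]#[CH:5]>>C[C@H:2]1[CH:1]=[CH:7][C@@H:9](C#N)[CH:5]=[C:8]1C#N`. The step drawn here, read from left to right, is a Diels-Alder reaction with an alkyne as the dienophile. What do you see on the diene, `C/[CH:2]=[CH:1]/[CH:7]=[CH:9]/C#N`? Its diene unit runs C2, C1, C7, C9, with double bonds at C2-C1 and C7-C9 and a single bond at C1-C7 between them. The two ends carry the groups: C2 bears a methyl group and one hydrogen, C9 bears a cyano group and one hydrogen. The inner atoms, C1 and C7, carry one hydrogen each. And the alkyne, `[CH:5]#[C:8]C#N`? Its triple bond lies between C8 and C5. C8 bears a cyano group, C5 bears a hydrogen. You now have a cyano group directly on a reacting atom in each molecule, and the methyl group on the diene alone.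

Which atoms are joined? Two bonds form: C2-C8 and C9-C5. Read that against the groups: the end of the diene with the methyl group is joined to the alkyne carbon with the cyano group, and the end of the diene with the cyano group is joined to the alkyne carbon with the hydrogen. What of the bonds already there? C2-C1 drops to a single bond, C7-C9 drops to a single bond, C1-C7 rises to a double bond, and C8-C5 drops from a triple to a double bond. What stands to the right of the arrow? A ring of six carbons with two double bonds, in which C2 and C9 each have four single bonds and are drawn as stereocentres, C2 holding its methyl group and C9 its cyano group.

In this class two molecules meet at the saddle point; level, geometries and harmonic frequencies: B3LYP-D3(BJ)/def2-SVP, gas phase; both barriers count from the separated molecules. The energy that vibrations keep at absolute zero, the zero-point energy, differs between starting point and saddle point: that difference is added. 14.1 kcal/mol in electronic energy, 15.1 kcal/mol with zero-point energy: a correction of +1.0 kcal/mol. 78 reactions of the class are counted: their median correction is +1.0 kcal/mol, and four of five run from +0.6 kcal/mol to +1.2 kcal/mol. Among these reactions a correction of +1.0 kcal/mol brought the electronic barrier to the one with zero-point energy, within a margin of 0.4 kcal/mol, in at least four cases in five. Here: 15.1 kcal/mol by the sum, 15.1 kcal/mol by the calculation: 0.0 kcal/mol apart, inside the margin.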